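`CO/[CH:8]=[CH:1]/[CH:3]=[CH2:5].FC(F)[CH:6]=[O:9]`

Study notes, one group swapped on a hetero-cycloaddition. Same in both reactions: the diene `[CH2:5]=[CH:3]/[CH:1]=[CH:8]/OC`, with its methoxy group on C8 and its methylene end at C5, and an aldehyde whose carbon C6 is double-bonded to O9. Drawn out, the first reaction is `CO/[CH:8]=[CH:1]/[CH:3]=[CH2:5].FC(F)[CH:6]=[O:9]>>CO[C@H:8]1[CH:1]=[CH:3][CH2:5][C@@H:6](C(F)F)[O:9]1`. Two bonds form, C5-C6 and C8-O9. C5 is joined to C6 and C8 to O9, so a ring closes, and the ring has six atoms: O9, C8, C1, C3, C5, C6. C3-C1 rises to a double bond, while C5-C3, C1-C8 and C6-O9 drop to single bonds.

What differs is one group on the aldehyde: difluoromethyl in `[O:9]=[CH:6]C(F)F`, acetoxymethyl in `CC(=O)OC[CH:6]=[O:9]`. The products are `CO[C@H:8]1[CH:1]=[CH:3][CH2:5][C@@H:6](C(F)F)[O:9]1` and `CO[C@@H:8]1[CH:1]=[CH:3][CH2:5][C@H:6](COC(C)=O)[O:9]1`. The varied group sits directly on C6, an atom that gains a bond in this step. Open questions for later me: what does the swap do to the barrier, how far has each new bond come at the transition state, what charge sits on C6, and where does each reaction end?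

Energies now. The setting, unless another is named: electronic energy, ωB97M-V/def2-TZVP//B3LYP-D3(BJ)/def2-SVP, the gas phase, with a barrier measured from the separated molecules. Barrier comes at the top of the list: from the difluoromethyl member to the acetoxymethyl member the barrier in electronic energy above the separated molecules at ωB97M-V/def2-TZVP//B3LYP-D3(BJ)/def2-SVP in the gas phase goes up by 4.1 kcal/mol, from 12.0 kcal/mol to 16.1 kcal/mol.

On to the transition state of each member. The charges are IAO charges and the bond orders are of Wiberg's kind, in the IAO basis, at B3LYP-D3(BJ)/def2-SVP. The varied group sits on C6. The bond to ask about is C5-C6, then C8-O9 at the other end of the new ring. How do those two stand against each other? In the calculation, at the transition state of the difluoromethyl member, C5-C6 is further along than C8-O9. Turning to the other group, C5-C6 is further along than C8-O9 at the transition state of the acetoxymethyl member. And where on the path do these saddle points sit? The transition state is early in both members.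

Now the bonds and atoms side by side: the two members are about the same in the share of its change in bond order that C5-C6 has made, the share of its change in bond order that C8-O9 has made, the charge on C5, the charge on C8 and the charge on O9, all at the transition state. That leaves C6 itself, the atom that carries the varied group. Its charge comes out like this: the charge on C6 at the transition state of the difluoromethyl member, 0.14 e, is more negative than that at the transition state of the acetoxymethyl member, 0.17 e.

Where does each reaction end? The reaction energy in electronic energy between the separate, relaxed molecules of the two sides at ωB97M-V/def2-TZVP//B3LYP-D3(BJ)/def2-SVP in the gas phase for the difluoromethyl member, -35.3 kcal/mol, is lower than that for the acetoxymethyl member, -31.2 kcal/mol.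

Last note, the pair of barriers once more, with the method used for the geometries: the barrier in electronic energy above the separated molecules at B3LYP-D3(BJ)/def2-SVP in the gas phase for the acetoxymethyl member, 10.6 kcal/mol, is higher than that for the difluoromethyl member, 6.1 kcal/mol.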